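Let me start with the groups on the reacting atoms. The step as drawn is `O=C(C[CH3:6])[CH:1]=[O:8]>>O=C1C[CH2:6][CH:1]1[OH:8]`. C1 is an aldehyde carbon. It carries one hydrogen and a double bond to O8. Its other neighbour is a ketone carbon. That ketone carbon holds its own oxygen, and this oxygen appears on both sides as drawn. Behind the ketone carbon sits a methylene group. Behind that sits C6, a methyl carbon, and H6 is one of its hydrogens. So the chain of the reactant, `CCC(=O)C=O`, reads methyl, methylene, ketone, aldehyde.

Now the product, `O=C1C[CH2:6][CH:1]1[OH:8]`. I walk round its ring: the ketone carbon, the methylene carbon, C6, C1, and back. That is a ring of four carbons. C6 has become a ring methylene. C1 has become a ring carbon with a hydroxyl group, and O8 and H6 are the atoms of that hydroxyl group.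

I write the changes down one at a time. C6-C1 forms. O8-H6 forms. C6-H6 breaks. C1-O8 drops to a single bond. H6 moves from C6 to O8. At the transition state C6, H6, O8 and C1 form a ring of four atoms.

Next I turn to what the forecaster reasoned from these structures. The forecaster reasoned, mistakenly, that nothing in the molecule was activated: the ketone in fact activates the neighbouring aldehyde and methylene groups, though not the methyl group. The forecaster thought the carbon-hydrogen bond at C6 strong and not acidic. In the forecaster's view the ketone group was a spectator that merely tied the chain together. The forecaster argued that bringing C6 over C1 would carry a severe geometric cost. The forecaster concluded that this cost would govern the height of the barrier. The forecaster expected the hydrogen transfer to lead. It pictured C6-H6 stretched and O8-H6 partly formed at the saddle point. C6-C1 would still be long there. So C6-H6 was expected to change before C6-C1. The forecaster assumed that C6-C1 would close only once the saddle point was passed. The forecaster reasoned that such a path would run in two stages. It concluded that the transition state would be central.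

Now I follow the atoms, and I fix my terms for that. Barriers are counted from the minimum at the reactant end of the path; unless something else is named they are given in electronic energy, in the gas phase, at B3LYP-D3(BJ)/def2-SVP. Also, by bond order is meant the Wiberg bond order in the IAO basis, by charge the IAO charge.

What do I keep track of along the way? Three bonds: C6-C1, O8-H6 and C6-H6. I take a point near the start of the stretch. At 4% of the stretch of the path in which the bonds change the electronic energy at B3LYP-D3(BJ)/def2-SVP in the gas phase is 37.5 kcal/mol above the minimum at the reactant end of the path, with C6-C1 at 2.26 Å (bond order 0.04), O8-H6 at 1.92 Å (0.00), C6-H6 at 1.07 Å (0.85).

Next I want the top of the climb. Where does it lie? The transition state lies at 68% of the stretch of the path in which the bonds change. And the three bonds at that point? At 68% of the stretch of the path in which the bonds change the electronic energy at B3LYP-D3(BJ)/def2-SVP in the gas phase is 92.2 kcal/mol above the minimum at the reactant end of the path, with C6-C1 at 1.96 Å (bond order 0.45), O8-H6 at 1.33 Å (0.25), C6-H6 at 1.50 Å (0.22).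

Now the height of that top. The climb comes out as a 92.2 kcal/mol barrier in electronic energy above the minimum at the reactant end of the path at B3LYP-D3(BJ)/def2-SVP in the gas phase. Beside it stands a 90.3 kcal/mol barrier in electronic energy above the minimum at the reactant end of the path at ωB97M-V/def2-TZVP//B3LYP-D3(BJ)/def2-SVP in the gas phase. The blind forecast of 66.0 kcal/mol for the barrier in electronic energy above the minimum at the reactant end of the path at B3LYP-D3(BJ)/def2-SVP in the gas phase came out 26.2 kcal/mol too low.

I compare the bonds at the saddle point pair by pair. At the transition state, C6-H6 is further along than C6-C1. At the transition state, C6-H6 is further along than O8-H6. For the place of the saddle point on the path, the blind forecast that the transition state would be central holds: judged by how far the bond changes have come, the transition state is central.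

Now I take each bond over the whole stretch. C6-H6 reaches half of its change at 54% of the stretch of the path in which the bonds change. C6-C1 reaches half of its change at 69% of that stretch. O8-H6 reaches half of its change at 75% of that stretch. Turning to the sequence, the blind forecast that C6-H6 would change before C6-C1 along the path has the numbers leaning in its favour: they put C6-H6 ahead, though not by enough on every measure for a firm call. And the shape of the path? The forecast that the path would run in two stages does not hold: the path runs in one stage.

One point remains. What do the three bonds show further on, past the top? At 76% of the stretch of the path in which the bonds change the electronic energy at B3LYP-D3(BJ)/def2-SVP in the gas phase is 87.6 kcal/mol above the minimum at the reactant end of the path, with C6-C1 at 1.94 Å (bond order 0.61), O8-H6 at 1.20 Å (0.44), C6-H6 at 1.65 Å (0.11).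

The point at 76% of that stretch is not the path's end: its energy stands 75.0 kcal/mol above the minimum at the product end of the path. The calculation gives a reaction energy of 12.6 kcal/mol in electronic energy between the minima at the two ends of the path at B3LYP-D3(BJ)/def2-SVP in the gas phase.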